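One line on the page: `C1CC([NH2+:7][BH3-:3])C1.C[C:1](C(F)(F)F)=[O:9]>>C1CC([NH:7][BH2:3])C1.C[C@H:1](C(F)(F)F)[OH:9]`.

The forecaster pictured one cyclic motion. H3 would move from boron to carbon, and H7 would move from nitrogen to oxygen.

The step drawn here, read from left to right, is a transfer of two hydrogens from an amine borane to a carbonyl group.

Partner A is `[BH3-:3][NH2+:7]C1CCC1`, which bears N7, B3, H3 and H7, and partner B is `C[C:1](=[O:9])C(F)(F)F`, which bears C1 and O9.

I read the atoms myself before anything else. N7 carries H7 and one further hydrogen, and it is bonded to B3. B3 carries H3 and two further hydrogens. As drawn, N7 has a formal positive charge and B3 a formal negative one. Partner A also has a cyclobutyl group, a ring of four carbons. In partner B, C1 is double-bonded to O9, and it carries a methyl group and a trifluoromethyl group. Now the changes. Two bonds form, H7-O9 and H3-C1. Two bonds break, H7-N7 and B3-H3. C1-O9 drops to a single bond. C1 ends up bearing the former H3, O9, the methyl group and the trifluoromethyl group. The ketone becomes an alcohol. I commit to that reading and move on.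

Now the height of the barrier, as the forecaster saw it. The forecaster reasoned that the trifluoromethyl group should make C1 strongly electrophilic. It reasoned that this group should lower the barrier against a plain dialkyl ketone.

Next, the position of the transition state. The forecaster expected a clearly exothermic reaction. It argued, mistakenly, that a strong oxygen-hydrogen bond should outweigh a weak boron-hydrogen bond and a carbonyl pi bond; those two together are in fact worth more, and the tally leaves out the other bonds that change. The expected release of energy should push the transition state toward the reactant side. The need to move two hydrogens in concert should keep it from being very early. The forecaster concluded that the transition state would be central.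

Then the lengths. The forecaster expected H3-C1 to be still long at that point. It reasoned that H7-O9 should be a little shorter and still away from its final length.

Now I open the calculation and take the height. What follows is electronic energy at ωB97M-V/def2-TZVP on geometries from B3LYP-D3(BJ)/def2-SVP in the gas phase wherever nothing else is named, with each barrier counted from the separated molecules. I begin at the complex of the two partners, where the path shows a 10.4 kcal/mol barrier in electronic energy above the complex of the two partners at ωB97M-V/def2-TZVP//B3LYP-D3(BJ)/def2-SVP in the gas phase. I move to the separated molecules, and there the calculation has a 0.4 kcal/mol barrier in electronic energy above the separated molecules at ωB97M-V/def2-TZVP//B3LYP-D3(BJ)/def2-SVP in the gas phase. The blind forecast of 18.0 kcal/mol for the barrier in electronic energy above the separated molecules at ωB97M-V/def2-TZVP//B3LYP-D3(BJ)/def2-SVP in the gas phase was 17.6 kcal/mol too high.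

Now the two sides of the step. Between them I find a reaction energy in electronic energy between the separate, relaxed molecules of the two sides at ωB97M-V/def2-TZVP//B3LYP-D3(BJ)/def2-SVP in the gas phase that comes to -27.2 kcal/mol.

What does the climb cost each partner? The electronic distortion energy of partner A at B3LYP-D3(BJ)/def2-SVP in the gas phase, 16.1 kcal/mol, and that of partner B, 15.5 kcal/mol, are about the same. Against those costs stands an electronic interaction energy of -38.4 kcal/mol between the two distorted partners at the transition state at B3LYP-D3(BJ)/def2-SVP in the gas phase.

Which orbital pairing has the smaller gap? The gap from the HOMO of partner A to the LUMO of partner B at B3LYP-D3(BJ)/def2-SVP, 5.6 eV, is smaller than the gap from the HOMO of partner B to the LUMO of partner A at B3LYP-D3(BJ)/def2-SVP, 8.5 eV.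

How many stages are there? The path has a single stage.

I turn to the shape of the saddle point. Bond orders are Wiberg bond orders in the IAO basis and charges are IAO charges, at B3LYP-D3(BJ)/def2-SVP. I ask how far each bond has come, one at a time. On the carbon side, H3-C1 stands at 44% of its change in bond order at the transition state. On the boron side, B3-H3 stands at 47% of its change in bond order. For the hydrogen on its way to oxygen, H7-O9 stands at 24% of its change in bond order, and H7-N7 stands at 24% of its change in bond order. On average the four forming and breaking bonds stand at 35% of their change in bond order. The calculation also has a synchronicity of 0.79 at the transition state. The blind forecast that the transition state would be central does not hold: this is an early transition state.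

I check the charges atom by atom. For boron I have B3 with a charge of -0.36 e at the reactant end of the path, then B3 with a charge of -0.16 e at the transition state. For oxygen I have O9 with a charge of -0.38 e at the reactant end of the path, then O9 with a charge of -0.54 e at the transition state. For the carbonyl carbon I have C1 with a charge of 0.37 e at the reactant end of the path, then C1 with a charge of 0.26 e at the transition state.

The breaking bonds come next. The path opens with H7-N7 at 1.03 Å at the reactant end of the path, and beside it stands B3-H3 at 1.23 Å. Then comes H7-N7 at 1.10 Å at the transition state, and beside it stands B3-H3 at 1.37 Å.

I finish with the forming bonds. The oxygen side reaches H7-O9 at 0.97 Å at the product end of the path. Next comes H7-O9 at 1.46 Å at the transition state. The forecast of 1.40 Å for H7-O9 was 0.06 Å too short, which counts as a hit.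

The carbon side reaches H3-C1 at 1.11 Å at the product end of the path. Next comes H3-C1 at 1.39 Å at the transition state. The forecast of 1.50 Å for H3-C1 was 0.11 Å too long. The guess that H7-O9 would be shorter than H3-C1 at the transition state does not hold.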